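`C[C:6]#[N+:9][CH2-:2].C[C:1]1=[CH:7]C1`

Student: How high is the barrier when these two molecules close a ring onto each other, and how long are the two new bonds at the saddle point?

Let us start where somebody who had only the drawings started. The forecaster thought at once of a ring closure in which the three-atom unit C2, N9 and C6 of one molecule adds across the double bond of the other. Before going on, the names: partner A is `[CH2-:2][N+:9]#[C:6]C`, which bears C2, C6 and N9, and partner B is `C[C:1]1=[CH:7]C1`, which bears C1 and C7. Written out with its labels, the step is `C[C:6]#[N+:9][CH2-:2].C[C:1]1=[CH:7]C1>>C[C:6]1=[N:9][CH2:2][C@H:7]2C[C@@:1]12C`. As drawn, C6-C1 forms and C2-C7 forms, and the product `C[C:6]1=[N:9][CH2:2][C@H:7]2C[C@@:1]12C` has a five-membered ring fused to the three-membered ring that was already there. C1 and C6 each bear a methyl group, C7 bears a hydrogen, and C2 is a methylene end with a formal negative charge.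

Now the reasoning toward the barrier. The forecaster judged both molecules to be unusually reactive. It reasoned that the charged methylene end would be a ready nucleophile, and that the bent double bond in the small ring should cost little to push toward the shape it has in the product. The barrier was therefore expected to lie below that of an ordinary alkene in the same kind of ring closure. The forecaster assumed a strong release of energy as well, and it concluded that the transition state would be early.

On the two lengths the forecaster argued from the two ends separately. It reasoned that C2 would reach for C7, the carbon of the double bond that carries no methyl group, and that this contact should be the shorter one at the saddle point. The forecaster expected the other contact to stay longer, and it reasoned that the methyl groups on both of its carbons would keep them apart.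

That is what the drawings suggested to one reader. Next comes the geometry of the optimised saddle point, one contact at a time. The contact between the two methyl-bearing carbons comes out as C6-C1 at 2.49 Å at the transition state. On that distance, the forecast of 2.70 Å for C6-C1 is 0.21 Å longer than the calculated value. The methylene end, for its part, stands with C2-C7 at 2.61 Å. The forecast of 2.20 Å for C2-C7 is 0.41 Å shorter than the calculated value. Set side by side, C6-C1 at the transition state, 2.49 Å, is shorter than C2-C7, 2.61 Å.

A length tells where the atoms are; how much bonding has set in is a separate question, and it needs a definition: by bond order is meant the Wiberg bond order in the IAO basis, by charge the IAO charge, at B3LYP-D3(BJ)/def2-SVP. With that settled, C6-C1 has made 18% of its change in bond order at the transition state, and C2-C7 has made 17% of its change in bond order. The double bond of partner B appears as C1-C7 with a bond order of 1.69. As to where on the path the saddle point lies, the blind forecast that the transition state would be early holds: the saddle point is early.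

You asked about energy. A word on the bookkeeping: energies are given in enthalpy at PBE0-D3(BJ)/def2-TZVP//B3LYP-D3(BJ)/def2-SVP in the gas phase, unless something else is named, and a barrier is counted from the separated molecules. The climb can be looked at in parts. Bending partner A takes 6.6 kcal/mol of electronic energy to distort partner A into its transition-state shape at B3LYP-D3(BJ)/def2-SVP in the gas phase. Partner B takes 4.5 kcal/mol of electronic energy to distort partner B into its transition-state shape at B3LYP-D3(BJ)/def2-SVP in the gas phase. Against these two costs stands an electronic interaction energy of -9.8 kcal/mol between the two distorted partners at the transition state at B3LYP-D3(BJ)/def2-SVP in the gas phase. For the whole reaction the computed result is a reaction energy in enthalpy between the separate, relaxed molecules of the two sides at PBE0-D3(BJ)/def2-TZVP//B3LYP-D3(BJ)/def2-SVP in the gas phase that comes to -98.2 kcal/mol. And the quantity you asked for at the start: the calculation finds a barrier in enthalpy above the separated molecules at PBE0-D3(BJ)/def2-TZVP//B3LYP-D3(BJ)/def2-SVP in the gas phase that comes to 2.4 kcal/mol. Here the blind forecast of 6.0 kcal/mol for the barrier in enthalpy above the separated molecules at PBE0-D3(BJ)/def2-TZVP//B3LYP-D3(BJ)/def2-SVP in the gas phase lies 3.6 kcal/mol over the calculated value.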